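Start with a ring of five atoms, the ring in which the bonds change, and look at it in the methyl member as drawn: `C[N:5]=[N+:3]=[N-:6].C/[CH:7]=[CH:2]/[N+](=O)[O-]>>C[N:5]1[N:3]=[N:6][C@@H:7](C)[C@@H:2]1[N+](=O)[O-]`. The ring holds N5, N3 and N6, which make up the chain of three nitrogens, and C2 and C7, the two carbons of the double bond in `C/[CH:7]=[CH:2]/[N+](=O)[O-]`. Can you see what has to happen? Two bonds form, N5-C2 and N6-C7, and the open chain and the double bond close into one ring. In the same step, C2-C7 drops to a single bond, and so does N5-N3. C2 carries the nitro group, and C7 carries a methyl group.

Now look at what changes across the series. The partner with the nitro group stays the same in all four members, and the group on N5 varies. Beside `C[N:5]=[N+:3]=[N-:6]` you have `COC[N:5]=[N+:3]=[N-:6]`, then `CC[N:5]=[N+:3]=[N-:6]` and `C=C[N:5]=[N+:3]=[N-:6]`. Where does that group sit? It stands directly on a ring atom, the nitrogen that takes up the new bond to C2, and it stays outside the ring. How would you sort the four? In the methyl, ethyl and methoxymethyl members, the atom attached to N5 is a carbon with single bonds alone. In the vinyl member, that carbon belongs to a double bond. The methoxymethyl member also has an oxygen one carbon away from N5.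

That leaves two open questions for you. Does the group on N5 change the height of the barrier? And what else changes from member to member alongside it?

Before any energies, here is the convention: the level is ωB97M-V/def2-TZVP//B3LYP-D3(BJ)/def2-SVP in the gas phase, the energies are given in electronic energy and a barrier is counted from the separated molecules, unless something else is named. So how high is the climb? In rising order of the barrier in electronic energy above the separated molecules at ωB97M-V/def2-TZVP//B3LYP-D3(BJ)/def2-SVP in the gas phase: the methyl member, 17.3 kcal/mol, and the ethyl member, 17.4 kcal/mol, about the same; the methoxymethyl member, 19.1 kcal/mol, and the vinyl member, 19.8 kcal/mol, about the same. Across the four members, the calculation puts the spread at a range of 2.5 kcal/mol between the lowest and the highest value of the barrier in electronic energy above the separated molecules at ωB97M-V/def2-TZVP//B3LYP-D3(BJ)/def2-SVP in the gas phase in the series. Beside it stands a range of 3.1 kcal/mol between the lowest and the highest value of the barrier in electronic energy above the separated molecules at B3LYP-D3(BJ)/def2-SVP in the gas phase in the series.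

Which other quantity should you look at? Try the reaction energy, one quantity at a time. In rising order of the reaction energy in electronic energy between the separate, relaxed molecules of the two sides at ωB97M-V/def2-TZVP//B3LYP-D3(BJ)/def2-SVP in the gas phase: the methoxymethyl member, -33.1 kcal/mol, and the methyl member, -33.0 kcal/mol, and the vinyl member, -33.0 kcal/mol, and the ethyl member, -32.7 kcal/mol, about the same.

Next, go to the transition state itself, and take one convention along: the charges are IAO charges and the bond orders are of Wiberg's kind, in the IAO basis, at B3LYP-D3(BJ)/def2-SVP. Where does that point stand on the path? The transition state is early in all four members. How far have the new bonds come? On average the two forming bonds stand at 37% of their change in bond order at the transition state of the methyl member, and on average the two forming bonds stand at 38% of their change in bond order at the transition state of the methoxymethyl member. For the other two, on average the two forming bonds stand at 38% of their change in bond order at the transition state of the ethyl member, and on average the two forming bonds stand at 37% of their change in bond order at the transition state of the vinyl member.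

How evenly do the bonds change? The optimised structures have a synchronicity of 0.86 at the transition state of the methyl member and a synchronicity of 0.86 at the transition state of the methoxymethyl member. Beside these stand a synchronicity of 0.86 at the transition state of the ethyl member and a synchronicity of 0.86 at the transition state of the vinyl member.

Now try a length. Take N6-C7, the new bond at the nitrogen end that bears no group. You find an N6-C7 distance of 2.04 Å at the transition state of the methyl member and an N6-C7 distance of 2.03 Å at the transition state of the methoxymethyl member. The remaining pair has an N6-C7 distance of 2.03 Å at the transition state of the ethyl member and an N6-C7 distance of 2.03 Å at the transition state of the vinyl member.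

And what about the charge on N5, the atom that carries the varied group? In rising order of the charge on N5 at the transition state: the methoxymethyl member, -0.20 e; the ethyl member, -0.17 e, and the methyl member, -0.17 e, and the vinyl member, -0.16 e, about the same. What about N6, at the other end of the chain? The calculation places -0.16 e on N6 at the transition state of the methyl member and -0.17 e on N6 at the transition state of the methoxymethyl member. For the remaining pair it places -0.17 e on N6 at the transition state of the ethyl member and -0.14 e on N6 at the transition state of the vinyl member.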